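Student: When the two carbons beside the ring oxygen of this furan are joined, where along the path does the energy peak, and how high?

Tutor: Begin with the drawing. The reactant `C[c:4]1o[c:2](O)[cH:8][c:5]1N` is a five-membered ring holding one oxygen. That oxygen is flanked by C2 and C4. C2 bears a hydroxyl group and C4 a methyl group. C5, next to C4, bears an amino group, and C8, between C2 and C5, has only a hydrogen. In the product `C[C@@:4]12O[C@:2]1(O)[CH:8]=[C:5]2N` the one new bond is C2-C4. With it, C2, C4 and the oxygen make a three-membered ring, while C2, C4, C5 and C8 make a four-membered ring that keeps one double bond, drawn between C5 and C8. No bond breaks.

What would one expect from these drawings alone? A forecaster reasoned that the product is costly, since the furan's special stabilization would be lost and two small fused rings would have to be built. It thought that the amino and hydroxyl groups make the reactant more comfortable and, mistakenly, that they would give the product nothing in return; in fact the amino group stays conjugated with the product's C5-C8 double bond. From such a costly step the forecaster inferred a transition state resembling the product, that is, a late one. The forecaster argued that the barrier should be very large, since the price would be paid before the new bond gives anything back. It reasoned that only one bond forms along a single coordinate, so the path should run in one stage.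

Now the calculation, with two conventions to settle. For the energies, the level is B3LYP-D3(BJ)/def2-SVP in the gas phase and the energies are given in electronic energy, unless something else is named; a barrier is counted from the minimum at the reactant end of the path. For the bonding, by bond order is meant the Wiberg bond order in the IAO basis.

Follow the distance between the two carbons that flank the oxygen. On the reactant side of the summit, at 24% of the stretch of the path in which the bonds change the electronic energy at B3LYP-D3(BJ)/def2-SVP in the gas phase is 79.1 kcal/mol above the minimum at the reactant end of the path, with C2-C4 at 1.90 Å (bond order 0.32). Where is the summit itself? The computed path answers that the transition state comes at 31% of the stretch of the path in which the bonds change. On its position: the blind forecast that the transition state would be late does not hold: judged by how far the bond changes have come, the transition state is early.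

How high is it there? The saddle point stands for a 79.4 kcal/mol barrier in electronic energy above the minimum at the reactant end of the path at B3LYP-D3(BJ)/def2-SVP in the gas phase. Energies recomputed on the same geometries give a 77.9 kcal/mol barrier in electronic energy above the minimum at the reactant end of the path at ωB97M-V/def2-TZVP//B3LYP-D3(BJ)/def2-SVP in the gas phase. The blind forecast of 65.0 kcal/mol for the barrier in electronic energy above the minimum at the reactant end of the path at B3LYP-D3(BJ)/def2-SVP in the gas phase came out 14.4 kcal/mol too low.

Past the summit, keep your eye on the same pair of carbons and on the energy that goes with them. Toward the product end, at 74% of the stretch of the path in which the bonds change the electronic energy at B3LYP-D3(BJ)/def2-SVP in the gas phase is 71.7 kcal/mol above the minimum at the reactant end of the path, with C2-C4 at 1.58 Å (bond order 0.75).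

Your remaining question may be whether the path holds any further feature between its ends. As to its shape, the blind forecast that the path would run in one stage holds: the path has a single stage.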